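The 4-(trifluoromethyl)phenyl member: `C[C:5](C)=[S+:9][O-:4].FC(F)(F)c1ccc([C:3]#[CH:1])cc1>>C[C:5]1(C)[S:9][O:4][C:3](c2ccc(C(F)(F)F)cc2)=[CH:1]1`. The difluoromethyl member: `C[C:5](C)=[S+:9][O-:4].FC(F)[C:3]#[CH:1]>>C[C:5]1(C)[S:9][O:4][C:3](C(F)F)=[CH:1]1`. The two reactions drawn here belong to one class: read from left to right, each is a 1,3-dipolar cycloaddition of a sulfine (a thiocarbonyl oxide) to an alkyne.

The single change between the two structures is the group on C3. The 4-(trifluoromethyl)phenyl member carries a benzene ring there, with a trifluoromethyl group para to the ring carbon bonded to C3; the difluoromethyl member carries a carbon bearing two fluorine atoms and one hydrogen. In each member the group stands directly on C3, an atom that receives a new bond in the reaction. The sulfine is identical in both members: S9 is doubly bonded to C5 and singly bonded to O4, with a formal positive charge on S9 and a formal negative charge on O4, and C5 bears two methyl groups. Each alkyne is terminal, with C1 bearing a hydrogen and triple-bonded to C3. In both reactions two bonds form, C5-C1 and O4-C3. No bond breaks as drawn: C5-S9 drops to a single bond and C1-C3 drops to a double bond. Each product is a neutral five-membered ring of C5, C1, C3, O4 and S9, in which S9 stays bonded to O4. The two methyl groups remain on C5, the hydrogen remains on C1, and the two products differ in the group on C3.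

Every barrier below is computed at B3LYP-D3(BJ)/def2-SVP in the gas phase; two barriers that lie 1.0 kcal/mol or less apart count as too close to call; the geometries come from B3LYP-D3(BJ)/def2-SVP for both kinds of energy, the harmonic frequencies from the same level; for either member a barrier is the height above the separated molecules; the free energies are for 298.15 K, each molecule taken as an ideal gas at 1 atm; the free energy, unlike the electronic energy, counts that two separate molecules give up free motion to reach one saddle point. In electronic energy, the 4-(trifluoromethyl)phenyl member has a barrier of 12.8 kcal/mol and the difluoromethyl member one of 11.6 kcal/mol: the difluoromethyl member has the lower barrier, by 1.2 kcal/mol. In free energy the calculation gives 25.4 kcal/mol for the 4-(trifluoromethyl)phenyl member and 25.4 kcal/mol for the difluoromethyl member; to the tenth there is no gap: too close to call. The change from electronic energy to free energy moves the 4-(trifluoromethyl)phenyl member's barrier by +12.6 kcal/mol and the difluoromethyl member's by +13.8 kcal/mol; the difluoromethyl member's barrier less the 4-(trifluoromethyl)phenyl member's makes a gap of -1.2 kcal/mol before the change and of 0.0 kcal/mol after, a move of 1.2 kcal/mol. Across 562 counted pairs of 457 reactions in this class, the median size of a barrier's move is 13.5 kcal/mol, that of a gap's move 0.4 kcal/mol; 0.7 kcal/mol or less is the move of eight gaps in ten; counted over the 276 pairs whose gap is called in electronic energy: the same order in free energy in 221, the other order in none, too close to call in 55; this pair is one of those counted. Where a further pair of the class comes in, the gap in electronic energy carries over to free energy as it is, within 0.7 kcal/mol in eight cases of ten; a barrier by itself moves by 13.5 kcal/mol in the median, at least twice as far as a gap (0.4 kcal/mol); none of these numbers says how accurate the harmonic treatment is. Here the gap moves by 1.2 kcal/mol, which is beyond the allowance of 0.7 kcal/mol; the difluoromethyl member has the lower barrier in electronic energy; in free energy the two are too close to call.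

How often such an estimate holds was counted on some computed cases of the class; for further cases it may hold less often.

The def2-SVP basis is too small for the bonds of oxidised sulfur. Outside that comparison, on the same geometries, the more reliable ωB97M-V/def2-TZVP gives electronic barriers of 23.3 kcal/mol for the 4-(trifluoromethyl)phenyl member and 21.0 kcal/mol for the difluoromethyl member. In free energy, by the same corrections as above, they become 35.9 kcal/mol for the 4-(trifluoromethyl)phenyl member and 34.8 kcal/mol for the difluoromethyl member, so there the difluoromethyl member has the lower barrier.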